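Start with what is drawn, and ask what it settles: `C1CC[S:8]CC1.[CH3:9][F:2]>>C1CC[S+:8]([CH3:9])CC1.[F-:2]`. On the left, S8 sits in a saturated six-membered ring with a ring methylene on each side, and it carries no charge. C9 is a methyl carbon, and F2 is the one atom on it that is not hydrogen. On the right, S8 bears C9 and a formal positive charge, while F2 stands alone as an anion. So S8-C9 forms and C9-F2 breaks, and two neutral molecules become a pair of ions. As drawn, from left to right, this step is a bimolecular alkylation of a sulfide by an alkyl halide to a sulfonium salt.

What can be argued from these drawings before any energy is known? The forecaster reasoned that the sulfur of the sulfide would attack a methyl carbon readily. The forecaster judged the leaving group to be the weak point of the reaction. The barrier should lie above those of the analogous reactions with heavier halide leaving groups. The forecaster reasoned that a strong carbon-fluorine bond would be traded for a weaker carbon-sulfur bond and a poorly solvated fluoride, so that the reaction should remain uphill.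

A sceptic asks next what any barrier height is meant to be: which energy, and counted from where? Unless something else is named, an energy here is an electronic energy at ωB97M-V/def2-TZVP on geometries from B3LYP-D3(BJ)/ma-def2-SVP (with p functions on hydrogen) in a conductor-like polarizable continuum model of acetonitrile, and a barrier is counted from the separated molecules; the geometries were optimised in that medium too. With that convention, the saddle point stands at a barrier in electronic energy above the separated molecules at ωB97M-V/def2-TZVP//B3LYP-D3(BJ)/ma-def2-SVP (with p functions on hydrogen) in a conductor-like polarizable continuum model of acetonitrile that comes to 30.5 kcal/mol. The blind forecast of 33.0 kcal/mol for the barrier in electronic energy above the separated molecules at ωB97M-V/def2-TZVP//B3LYP-D3(BJ)/ma-def2-SVP (with p functions on hydrogen) in a conductor-like polarizable continuum model of acetonitrile lies 2.5 kcal/mol over the calculated value.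

Is a bare electronic energy what has to be known, though? The molecules vibrate, and the first correction concerns that motion. Zero-point energy is the vibrational energy that a molecule keeps even in its lowest state. With this term included, the calculation arrives at a barrier in electronic energy with zero-point energy above the separated molecules at ωB97M-V/def2-TZVP//B3LYP-D3(BJ)/ma-def2-SVP (with p functions on hydrogen) in a conductor-like polarizable continuum model of acetonitrile that comes to 30.5 kcal/mol. What about enthalpy? The step has a barrier in enthalpy above the separated molecules at ωB97M-V/def2-TZVP//B3LYP-D3(BJ)/ma-def2-SVP (with p functions on hydrogen) in a conductor-like polarizable continuum model of acetonitrile that comes to 30.4 kcal/mol.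

Free energy is the next question, and it comes with two further choices. The harmonic treatment brings a barrier in free energy (harmonic, 1 atm) above the separated molecules at ωB97M-V/def2-TZVP//B3LYP-D3(BJ)/ma-def2-SVP (with p functions on hydrogen) in a conductor-like polarizable continuum model of acetonitrile that comes to 40.2 kcal/mol. Going from electronic energy to free energy (harmonic, 1 atm) at B3LYP-D3(BJ)/ma-def2-SVP (with p functions on hydrogen) in a conductor-like polarizable continuum model of acetonitrile raises the barrier, counted from the separated molecules, by 9.7 kcal/mol. How much hangs on the low modes? Their treatment gives a barrier in free energy (low modes after Grimme, 1 atm) above the separated molecules at ωB97M-V/def2-TZVP//B3LYP-D3(BJ)/ma-def2-SVP (with p functions on hydrogen) in a conductor-like polarizable continuum model of acetonitrile that comes to 40.8 kcal/mol. And the standard state? The harmonic route then comes to a barrier in free energy (harmonic, 1 M) above the separated molecules at ωB97M-V/def2-TZVP//B3LYP-D3(BJ)/ma-def2-SVP (with p functions on hydrogen) in a conductor-like polarizable continuum model of acetonitrile that comes to 38.3 kcal/mol. With the low modes treated as well, the calculation has a barrier in free energy (low modes after Grimme, 1 M) above the separated molecules at ωB97M-V/def2-TZVP//B3LYP-D3(BJ)/ma-def2-SVP (with p functions on hydrogen) in a conductor-like polarizable continuum model of acetonitrile that comes to 38.9 kcal/mol.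

Every one of these counts from the separated molecules. Is that the right place to start? A second starting point brings a barrier in electronic energy above the complex of the two partners at ωB97M-V/def2-TZVP//B3LYP-D3(BJ)/ma-def2-SVP (with p functions on hydrogen) in a conductor-like polarizable continuum model of acetonitrile that comes to 32.3 kcal/mol. The same zero, in the last kind of energy reached above, yields a barrier in free energy (low modes after Grimme, 1 M) above the complex of the two partners at ωB97M-V/def2-TZVP//B3LYP-D3(BJ)/ma-def2-SVP (with p functions on hydrogen) in a conductor-like polarizable continuum model of acetonitrile that comes to 33.1 kcal/mol.

How far apart do the two zeros lie at the level of the geometries? Counted from the complex of the two partners the barrier in electronic energy at B3LYP-D3(BJ)/ma-def2-SVP (with p functions on hydrogen) in a conductor-like polarizable continuum model of acetonitrile is 2.2 kcal/mol higher than counted from the separated molecules. The depth of the complex is no sharp number here: in a double-zeta basis close partners borrow each other's basis functions, and that lowers both the complex and the transition state by a few kcal/mol against the separated molecules.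

Where does the step lead? The path ends with a 7.2 kcal/mol reaction energy in electronic energy between the minima at the two ends of the path at ωB97M-V/def2-TZVP//B3LYP-D3(BJ)/ma-def2-SVP (with p functions on hydrogen) in a conductor-like polarizable continuum model of acetonitrile. Beside it stands a 4.4 kcal/mol reaction energy in electronic energy between the minima at the two ends of the path at B3LYP-D3(BJ)/ma-def2-SVP (with p functions on hydrogen) in a conductor-like polarizable continuum model of acetonitrile. The step also has an 18.8 kcal/mol reaction energy in electronic energy between the separate, relaxed molecules of the two sides at ωB97M-V/def2-TZVP//B3LYP-D3(BJ)/ma-def2-SVP (with p functions on hydrogen) in a conductor-like polarizable continuum model of acetonitrile. The blind forecast of 14.0 kcal/mol for the reaction energy in electronic energy between the separate, relaxed molecules of the two sides at ωB97M-V/def2-TZVP//B3LYP-D3(BJ)/ma-def2-SVP (with p functions on hydrogen) in a conductor-like polarizable continuum model of acetonitrile lies 4.8 kcal/mol under the calculated value.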